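The step as drawn is `C[O:8][C:7]1(C)C[CH2:3][C:1]1(C)O>>C[O:8][C:1](C)(O)[C:7]1(C)C[CH2:3]1`. C7 carries a methoxy group, attached through O8, and a methyl group; its ring neighbour C1 carries a hydroxyl group and a methyl group. What changes in this step is this: a carbon-carbon bond forms, a carbon-oxygen bond forms, a carbon-carbon bond breaks and a carbon-oxygen bond breaks; the class of this step holds steps that start from one molecule, taken from two public data sets and computed anew, that share one pattern of such changes with it. The class takes in which changing bonds share an atom and leaves out all else in a structure; in size the members go up to 10 non-hydrogen atoms.

What is the starting molecule? It is a cyclobutane whose four ring carbons are C1, C3, C7 and one unlabelled methylene carbon. C3 is itself a methylene carbon, bonded to C1 and to the unlabelled one, which in turn is bonded to C7. C1 and C7 bear no hydrogen.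

Which bonds change between the labelled atoms? C3 changes partner: C1-C3 breaks and C7-C3 forms. O8 changes partner as well: C7-O8 breaks and C1-O8 forms. At the saddle point the reacting atoms form a ring of four atoms: C1, C3, C7 and O8.

What is new in the product? A three-membered ring made of C3, C7 and the unlabelled methylene carbon, a cyclopropane with a methyl group on C7. Attached to that ring stands C1, which now bears the methoxy group beside its hydroxyl group and methyl group.

Measured from the minimum at the reactant end of the path, the two barriers share one level, B3LYP-D3(BJ)/def2-SVP in the gas phase, which also gave geometries and harmonic frequencies; in this class one molecule passes through the saddle point. The energy that vibrations keep at absolute zero, the zero-point energy, differs between starting point and saddle point: that difference is added to the electronic barrier. This step's barrier: 80.1 kcal/mol in electronic energy, 75.8 kcal/mol with zero-point energy; the correction is -4.3 kcal/mol. The class is counted over 92 steps: their median correction is -4.3 kcal/mol, and four in five of them fall between -5.2 kcal/mol and -3.1 kcal/mol; the step told here lies inside that range. For a further step of the class: its electronic barrier less 4.3 kcal/mol, margin 1.2 kcal/mol: enough in at least four of five counted steps. Checked on this step itself: 75.8 kcal/mol from the rule, 75.8 kcal/mol from the calculation, a distance of 0.0 kcal/mol, inside the margin.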